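Which groups sit on the reacting atoms of `[CH:6]#[N+:2][S-:7].c1coc([C:1]2=[CH:9]CCC2)c1>>c1coc([C@@:1]23CCC[C@@H:9]2[CH:6]=[N:2][S:7]3)c1`? C1 bears a furan ring, and C9, its alkene partner, bears one hydrogen. The alkene belongs to a five-membered carbon ring. C6 bears one hydrogen and is triply bonded to N2. S7 sits on N2 and carries the negative formal charge, while N2 carries the positive one.

What must happen to these atoms? The step drawn here, read from left to right, is a 1,3-dipolar cycloaddition of a nitrile sulfide to an alkene. Two bonds form, C6-C9 and S7-C1. C9-C1 drops to a single bond, and C6-N2 is drawn as a double bond in the product.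

How high should the climb be, and how far down should the product lie? The forecaster reasoned that the furan ring would raise the highest occupied orbital of the alkene and would lower the barrier against a plain alkene. It expected a cost from bending the dipole. The forecaster judged nitrile sulfides to be very reactive dipoles with a weak sulfur-nitrogen linkage. The forecaster reasoned that one carbon-carbon pi bond and the high-energy dipole would be traded for two new sigma bonds and a carbon-nitrogen double bond. It expected penalties from the lost conjugation between furan and alkene and from the new fused bicycle.

For the numbers ahead, energies are given in electronic energy at ωB97M-V/def2-TZVP//B3LYP-D3(BJ)/def2-SVP in the gas phase, unless something else is named, and a barrier is counted from the separated molecules. The calculation gives the step a barrier of 9.0 kcal/mol in electronic energy above the separated molecules at ωB97M-V/def2-TZVP//B3LYP-D3(BJ)/def2-SVP in the gas phase. The blind forecast of 13.0 kcal/mol for the barrier in electronic energy above the separated molecules at ωB97M-V/def2-TZVP//B3LYP-D3(BJ)/def2-SVP in the gas phase was 4.0 kcal/mol too high.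

What does the kind of energy do to this figure? Counting zero-point energy, the step has a barrier of 10.1 kcal/mol in electronic energy with zero-point energy above the separated molecules at ωB97M-V/def2-TZVP//B3LYP-D3(BJ)/def2-SVP in the gas phase. The enthalpy of activation is the heat content of the saddle point minus that of the separated molecules, at constant pressure. The step shows a barrier of 9.5 kcal/mol in enthalpy above the separated molecules at ωB97M-V/def2-TZVP//B3LYP-D3(BJ)/def2-SVP in the gas phase. The harmonic treatment brings a barrier of 21.0 kcal/mol in free energy (harmonic, 1 atm) above the separated molecules at ωB97M-V/def2-TZVP//B3LYP-D3(BJ)/def2-SVP in the gas phase. The treatment of the low modes brings a barrier of 21.7 kcal/mol in free energy (low modes after Grimme, 1 atm) above the separated molecules at ωB97M-V/def2-TZVP//B3LYP-D3(BJ)/def2-SVP in the gas phase. A change of standard state leaves a barrier of 19.1 kcal/mol in free energy (harmonic, 1 M) above the separated molecules at ωB97M-V/def2-TZVP//B3LYP-D3(BJ)/def2-SVP in the gas phase. Its counterpart for the low modes is a barrier of 19.8 kcal/mol in free energy (low modes after Grimme, 1 M) above the separated molecules at ωB97M-V/def2-TZVP//B3LYP-D3(BJ)/def2-SVP in the gas phase.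

What does the level of theory do to the electronic barrier? With the saddle point and the minima on both sides kept as optimised at B3LYP-D3(BJ)/def2-SVP, the barrier in electronic energy above the separated molecules in the gas phase comes to 2.4 kcal/mol at B3LYP-D3(BJ)/def2-SVP, 10.5 kcal/mol at B3LYP/6-31G(d), 2.1 kcal/mol at B3LYP-D3(BJ)/6-31G(d), 5.1 kcal/mol at B3LYP-D3(BJ)/def2-TZVP and 9.0 kcal/mol at ωB97M-V/def2-TZVP. Each of the smaller steps between levels can be stated on its own. Set against B3LYP-D3(BJ)/def2-SVP, B3LYP/6-31G(d)//B3LYP-D3(BJ)/def2-SVP raises the barrier, counted from the separated molecules, by 8.1 kcal/mol, both in electronic energy in the gas phase. Set against B3LYP-D3(BJ)/def2-SVP, B3LYP-D3(BJ)/6-31G(d)//B3LYP-D3(BJ)/def2-SVP moves the barrier, counted from the separated molecules, by 0.3 kcal/mol, which counts as about the same, both in electronic energy in the gas phase. Set against B3LYP-D3(BJ)/def2-SVP, B3LYP-D3(BJ)/def2-TZVP//B3LYP-D3(BJ)/def2-SVP raises the barrier, counted from the separated molecules, by 2.7 kcal/mol, both in electronic energy in the gas phase.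

Where does the step lead? The path ends with a -44.3 kcal/mol reaction energy in electronic energy between the minima at the two ends of the path at ωB97M-V/def2-TZVP//B3LYP-D3(BJ)/def2-SVP in the gas phase. The geometry's own level has a -34.9 kcal/mol reaction energy in electronic energy between the minima at the two ends of the path at B3LYP-D3(BJ)/def2-SVP in the gas phase. The separate molecules show a -50.7 kcal/mol reaction energy in electronic energy between the separate, relaxed molecules of the two sides at ωB97M-V/def2-TZVP//B3LYP-D3(BJ)/def2-SVP in the gas phase. The blind forecast of -48.0 kcal/mol for the reaction energy in electronic energy between the separate, relaxed molecules of the two sides at ωB97M-V/def2-TZVP//B3LYP-D3(BJ)/def2-SVP in the gas phase was 2.7 kcal/mol too high.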